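The step `c1ccc([C:3]#[N+:7][S-:4])cc1.C[C:6]#[C:2]C(F)F>>C[c:6]1[s:4][n:7][c:3](-c2ccccc2)[c:2]1C(F)F` has two bonds to make, C3-C2 and S4-C6, and none to break. In `[S-:4][N+:7]#[C:3]c1ccccc1` a chain runs from C3, which carries the phenyl ring, through N7 to the terminal S4, with a formal positive charge on N7 and a formal negative charge on S4. In `C[C:6]#[C:2]C(F)F` C6 carries the methyl group and C2 carries the difluoromethyl group. C3-N7 and C2-C6 are both drawn as triple bonds. The new bond C3-C2 joins the carbon with the phenyl ring to the carbon with the difluoromethyl group, and the new bond S4-C6 joins the sulfur to the carbon with the methyl group. The five atoms S4, N7, C3, C2 and C6 then make up the five-membered ring of `C[c:6]1[s:4][n:7][c:3](-c2ccccc2)[c:2]1C(F)F`, and C3-N7 and C2-C6 both stand in that ring.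

The step drawn here, read from left to right, is a 1,3-dipolar cycloaddition of a nitrile sulfide to an alkyne.

The saddle point of this step and the minima on both sides of it were optimised at B3LYP-D3(BJ)/def2-SVP in the gas phase; every other level here is a single point on those structures. Two questions are open. How high does the barrier come out at each level? And how far does each number lie from the value at the level of the optimisation?

Unless something else is named, an energy here is an electronic energy at B3LYP-D3(BJ)/def2-SVP in the gas phase and a barrier is counted from the complex of the two partners. For this step the calculation finds a barrier that comes to 15.7 kcal/mol in electronic energy above the complex of the two partners at B3LYP-D3(BJ)/def2-SVP in the gas phase. A single point that keeps the basis set of the optimisation returns a barrier that comes to 17.6 kcal/mol in electronic energy above the complex of the two partners at B3LYP/def2-SVP//B3LYP-D3(BJ)/def2-SVP in the gas phase. A single point with a change of basis set alone yields a barrier that comes to 15.4 kcal/mol in electronic energy above the complex of the two partners at B3LYP-D3(BJ)/6-31G(d)//B3LYP-D3(BJ)/def2-SVP in the gas phase. The remaining level, with another functional and another basis set, gives a barrier that comes to 15.5 kcal/mol in electronic energy above the complex of the two partners at PBE0-D3(BJ)/def2-TZVP//B3LYP-D3(BJ)/def2-SVP in the gas phase.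

What do these levels say about the two ends of the path? For the closure of the ring the calculation has a reaction energy that comes to -71.2 kcal/mol in electronic energy between the minima at the two ends of the path at B3LYP-D3(BJ)/def2-SVP in the gas phase. The single point that keeps the basis set of the optimisation returns a reaction energy that comes to -68.3 kcal/mol in electronic energy between the minima at the two ends of the path at B3LYP/def2-SVP//B3LYP-D3(BJ)/def2-SVP in the gas phase. The change of basis set alone yields a reaction energy that comes to -72.2 kcal/mol in electronic energy between the minima at the two ends of the path at B3LYP-D3(BJ)/6-31G(d)//B3LYP-D3(BJ)/def2-SVP in the gas phase. The remaining level gives a reaction energy that comes to -81.8 kcal/mol in electronic energy between the minima at the two ends of the path at PBE0-D3(BJ)/def2-TZVP//B3LYP-D3(BJ)/def2-SVP in the gas phase.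

Now each barrier is set beside the one at the level of the optimisation. From B3LYP-D3(BJ)/def2-SVP to B3LYP/def2-SVP//B3LYP-D3(BJ)/def2-SVP the barrier, counted from the complex of the two partners, rises by 1.9 kcal/mol; both barriers are in electronic energy in the gas phase. For the change of basis set, from B3LYP-D3(BJ)/def2-SVP to B3LYP-D3(BJ)/6-31G(d)//B3LYP-D3(BJ)/def2-SVP the barrier, counted from the complex of the two partners, moves by 0.3 kcal/mol: the two values count as about the same; both barriers are in electronic energy in the gas phase. For the remaining level, from B3LYP-D3(BJ)/def2-SVP to PBE0-D3(BJ)/def2-TZVP//B3LYP-D3(BJ)/def2-SVP the barrier, counted from the complex of the two partners, moves by 0.2 kcal/mol: the two values count as about the same; both barriers are in electronic energy in the gas phase.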